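The forecaster's first thought on seeing these structures was that an alkene would have to push itself into a carbon-carbon single bond. Let me draw for you what is meant. The whole change reads `C#[C:7][C:9](C)=O.N/[CH:4]=[CH:5]\N>>C#[C:7][CH:5](N)[CH:4](N)[C:9](C)=O`. Partner A is `C#[C:7][C:9](C)=O`, which bears C7 and C9, and partner B is `N/[CH:4]=[CH:5]\N`, which bears C4 and C5. In the drawn structures C9 is the carbonyl carbon, carrying a methyl group, and C7 is the inner carbon of the ethynyl group. C4 and C5 are the two alkene carbons, each carrying an amino group. What has to happen? C9-C7 breaks, C9-C4 forms, and C7-C5 forms. The reacting atoms C9, C7, C5 and C4 make up a ring of four atoms at the transition state.

How did the reasoning go on from there? The forecaster reasoned that such a four-centre arrangement would give poor orbital overlap. It reasoned that the acyl carbon would have to cling to its old neighbour and reach for its new one in the same step. The bond to be cut was thought to be a strong one. The forecaster thought that the amino groups would let the alkene push electron density toward the carbonyl carbon, and it thought that this help would stay short of decisive. The barrier was therefore expected to be very demanding for a thermal step. On the geometry, the forecaster expected the breaking bond to be stretched clearly beyond its normal length at the transition state. The bond from the alkynyl carbon to the alkene was expected to be longer still. The forecaster pictured breaking and forming as each being about midway, so it guessed a central transition state.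

Now you can turn to the optimised structures, geometry to begin with. Where does the breaking bond start? The path begins with C9-C7 at 1.46 Å at the reactant end of the path. At the saddle point you find C9-C7 at 1.81 Å at the transition state. On that length, the forecast of 2.05 Å for C9-C7 came out 0.24 Å too long. The next bond to look at is the one to the alkynyl carbon. The saddle point has C7-C5 at 2.16 Å, and the path finishes with C7-C5 at 1.48 Å at the product end of the path. The blind forecast of 2.15 Å for C7-C5 at the transition state came out 0.01 Å too short, which counts as a hit. The remaining new bond joins the carbonyl carbon to the alkene, and here the computed geometry has C9-C4 at 1.61 Å.

Lengths tell you where the atoms are; how much bonding is there? A word on definitions before that: the charges are IAO charges and the bond orders are of Wiberg's kind, in the IAO basis, at B3LYP-D3(BJ)/def2-SVP. Take the three bonds in turn. C9-C4 has made 88% of its change in bond order at the transition state. C9-C7 has made 44% of its change in bond order. C7-C5 has made 26% of its change in bond order. As for the sequence of the two new bonds, along the path C7-C5 lags behind C9-C4. And the fourth bond of the ring, the former double bond? The calculation shows C5-C4 with a bond order of 1.00 at the transition state. Does electron density move between the molecules? It does: partner B has given up 0.50 e of charge at the transition state. If you want one figure for the position of the saddle point, on average the three forming and breaking bonds stand at 53% of their change in bond order at the transition state. Where the saddle point lies on the path: the blind forecast that the transition state would be central holds: the transition state is central.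

That leaves the height of the climb. You need the convention before any energy: barriers are counted from the separated molecules; unless something else is named they are given in electronic energy, in the gas phase, at ωB97M-V/def2-TZVP//B3LYP-D3(BJ)/def2-SVP. What does it cost to bend each molecule into its shape at the saddle point? The analysis gives an electronic distortion energy of partner A of 55.5 kcal/mol at B3LYP-D3(BJ)/def2-SVP in the gas phase. For the other molecule it gives an electronic distortion energy of partner B of 28.2 kcal/mol at B3LYP-D3(BJ)/def2-SVP in the gas phase. Against these stands an electronic interaction energy of -52.3 kcal/mol between the two distorted partners at the transition state at B3LYP-D3(BJ)/def2-SVP in the gas phase. On the level used for the geometry you get a barrier of 31.5 kcal/mol in electronic energy above the separated molecules at B3LYP-D3(BJ)/def2-SVP in the gas phase. A second functional yields a barrier of 37.1 kcal/mol in electronic energy above the separated molecules at M06-2X/def2-TZVP//B3LYP-D3(BJ)/def2-SVP in the gas phase. The reference value of this talk is a barrier of 35.5 kcal/mol in electronic energy above the separated molecules at ωB97M-V/def2-TZVP//B3LYP-D3(BJ)/def2-SVP in the gas phase. For the height, the blind forecast of 58.0 kcal/mol for the barrier in electronic energy above the separated molecules at ωB97M-V/def2-TZVP//B3LYP-D3(BJ)/def2-SVP in the gas phase came out 22.5 kcal/mol too high.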